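How does this ring give up its nitrogen, and what does the molecule do along the way?

Let us take it from the drawing. The labelled reaction is `c1ccc(O[C:5]2=[CH:7][CH2:1][N:4]=[N:6][CH2:9]2)cc1>>c1ccc(O[C:5]([CH:7]=[CH2:1])=[CH2:9])cc1.[N:6]#[N:4]`. The reactant is a six-membered ring. Going round it, one meets C5, C7, C1, N4, N6 and C9. A phenoxy group sits on C5, bound through its oxygen. C5 carries a double bond to C7 and a single bond to C9. C7 bears one hydrogen and is joined to C1. C1 and C9 are both methylene carbons, and each is bonded to one nitrogen of the azo unit. So C9 stands right next to the carbon with the phenoxy group, while C1 is one atom further round, next to C7.

As drawn, from left to right, this step is a retro-Diels-Alder loss of dinitrogen from a 3,6-dihydropyridazine to a diene.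

Now count what must change. C9-N6 and C1-N4 break. C9-C5 and C7-C1 rise to double bonds, C5-C7 drops to a single bond, and N4-N6 rises to a triple bond. The phenoxy group itself stays as it is.

What would one expect from these structures alone? The forecaster reasoned that this thermally allowed step should pass through one cyclic transition state. It expected no intermediate on the way. The forecaster reasoned that the strong nitrogen-nitrogen triple bond and the conjugated diene would make the step release a great deal of energy. It concluded that the transition state should be early, on the reactant side. The forecaster also reasoned that ring extrusions of this type should be easy. It expected a barrier below that of a typical all-carbon analogue.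

The phenoxy group makes the two breaking bonds different, and that gave the forecaster a guess on their order. Stretching C1-N4 would open an allyl fragment over C1, C7 and C5, and the oxygen lone pair on C5 could donate into its electron-poor end. Stretching C9-N6 would put the oxygen on the central carbon of the allyl fragment, where donation should help far less. The forecaster concluded that C1-N4 should change before C9-N6.

Now to the calculation, and to the two carbon-nitrogen bonds along the path. Barriers are counted from the minimum at the reactant end of the path; unless something else is named they are given in electronic energy, in the gas phase, at B3LYP-D3(BJ)/def2-SVP. For the bonds, the bond orders are of Wiberg's kind, in the IAO basis.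

Pick up the two carbon-nitrogen bonds on the climb, and read each length and bond order beside the energy. 4% into the stretch of the path in which the bonds change, the electronic energy at B3LYP-D3(BJ)/def2-SVP in the gas phase stands at 3.2 kcal/mol above the minimum at the reactant end of the path; C9-N6 is 1.61 Å long (bond order 0.87), C1-N4 is 1.57 Å long (0.89).

Where, then, is the top of the climb? The transition state lies at 28% of the stretch of the path in which the bonds change. The climb to that point comes to a barrier of 9.7 kcal/mol in electronic energy above the minimum at the reactant end of the path at B3LYP-D3(BJ)/def2-SVP in the gas phase. The same saddle point carries a barrier of 12.7 kcal/mol in electronic energy above the minimum at the reactant end of the path at ωB97M-V/def2-TZVP//B3LYP-D3(BJ)/def2-SVP in the gas phase. On the height of the climb, the blind forecast of 28.0 kcal/mol for the barrier in electronic energy above the minimum at the reactant end of the path at B3LYP-D3(BJ)/def2-SVP in the gas phase was 18.3 kcal/mol too high.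

And its place on the path? The blind forecast that the transition state would be early holds: judged by how far the bond changes have come, the transition state is early.

Do the two carbon-nitrogen bonds go one after the other? The forecast that C1-N4 would change before C9-N6 along the path does not hold: along the path C9-N6 and C1-N4 change together. At the transition state, C9-N6 and C1-N4 are about equally far along. Taken bond by bond, C9-N6 is half changed at 35% of the stretch of the path in which the bonds change, and C1-N4 is half changed at 36% of that stretch. For the shape of the whole path, the blind forecast that the path would run in one stage holds: along the path the bonds change in one stage.

Now move on along the path and watch the same two carbon-nitrogen bonds once more. Past the saddle point, 50% into the stretch of the path in which the bonds change, the electronic energy at B3LYP-D3(BJ)/def2-SVP in the gas phase stands at 2.2 kcal/mol above the minimum at the reactant end of the path; C9-N6 is 2.07 Å long (bond order 0.29), C1-N4 is 2.04 Å long (0.29).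

At 50% of that stretch the path is not yet at its end: the energy there lies 35.2 kcal/mol above the minimum at the product end of the path. The step as a whole has a -33.0 kcal/mol reaction energy in electronic energy between the minima at the two ends of the path at B3LYP-D3(BJ)/def2-SVP in the gas phase.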